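`N#CC/[CH:2]=[CH:1]/[CH2:7][B:3](Cl)Cl>>N#CC[C@H:2]([CH:1]=[CH2:7])[B:3](Cl)Cl`

`N#Cc1ccc(/[CH:2]=[CH:1]/[CH2:7][B:3](Cl)Cl)cc1>>N#Cc1ccc([C@H:2]([CH:1]=[CH2:7])[B:3](Cl)Cl)cc1`

Read from left to right, both reactions drawn here are of one class: each is a 1,3-borotropic shift of an allylboron compound.

Both reactions keep the same reacting frame: a three-carbon allyl chain C7, C1, C2 with a dichloroboryl group at its methylene end. B3, the boron atom, is bonded to C7 and holds two chlorine atoms; C7 is singly bonded to C1, and C1 is doubly bonded to C2. In both reactions the bond B3-C2 forms and the bond B3-C7 breaks, while C1-C2 drops to a single bond and C7-C1 rises to a double bond. One group differs, and it stands on C2, an atom that gains a bond to boron. The cyanomethyl member carries there a methylene group bearing a cyano group. The 4-cyanophenyl member carries there a benzene ring, attached directly to C2, with a cyano group para to that attachment. C1 and C7 bear only hydrogen atoms beside their chain bonds. In each product, C2 is a stereocentre bearing B3, a hydrogen atom, the varied group and a vinyl group made of C1 and C7, and C7 is a terminal methylene carbon with no bond to boron.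

Both media use one set of geometries, optimised in the gas phase; at 1.0 kcal/mol or less a gap counts as too close to call; all barriers here are electronic energies from one level, B3LYP-D3(BJ)/def2-SVP; for either member a barrier is the height above the reactant at its lowest located minimum.

In the gas phase one finds a barrier of 24.7 kcal/mol for the cyanomethyl member and of 26.3 kcal/mol for the 4-cyanophenyl member: the cyanomethyl member has the lower barrier, by 1.6 kcal/mol.

The cyanomethyl member's barrier stands at 22.1 kcal/mol and the 4-cyanophenyl member's at 23.4 kcal/mol in a conductor-like polarizable continuum model of acetonitrile: the two lie 1.3 kcal/mol apart, and the cyanomethyl member has the lower barrier.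

With the change of medium the cyanomethyl member's barrier moves by -2.6 kcal/mol and the 4-cyanophenyl member's by -2.9 kcal/mol; the gap between the two, counted as the 4-cyanophenyl member's barrier less the cyanomethyl member's, changes from +1.6 kcal/mol to +1.3 kcal/mol, by 0.3 kcal/mol.

Among 130 counted pairs that 95 reactions of the class form, a single barrier moves by a median of 2.6 kcal/mol, the gap of a pair by a median of 0.3 kcal/mol, signs left aside; eight of ten gaps stay within 0.5 kcal/mol; where the gap is called in the gas phase, in 88 pairs, the order holds in the conductor-like model of acetonitrile in 82, turns in none and is too close to call in 6; the count takes in this pair too.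

Turning to a further pair of the class, what the gap is in the gas phase serves as the estimate in the conductor-like model of acetonitrile, and eight of ten stay within 0.5 kcal/mol of that; against a gap's 0.3 kcal/mol, a barrier's own median move is 2.6 kcal/mol: twice as much or more; these numbers leave aside how near the continuum model comes to the truth.

This pair's own move of the gap, 0.3 kcal/mol, lies within the 0.5 kcal/mol that covers eight cases of ten; the order of the two holds, with the cyanomethyl member the lower in the gas phase as in the conductor-like model of acetonitrile.

How often such an estimate holds was counted on some computed cases of the class; for further cases it may hold less often.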